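`O=[c:8]1[o:6][n:4][c:7]([CH2:9]CC2CCC2)[o:5]1>>O=[C:8]=[O:6].C1CC(C[CH2:9][N:4]=[C:7]=[O:5])C1`

`COC(=O)CC[CH2:9][c:7]1[n:4][o:6][c:8](=O)[o:5]1>>COC(=O)CC[CH2:9][N:4]=[C:7]=[O:5].O=[C:8]=[O:6]`

Read from left to right, both reactions drawn here are of one class: each is a loss of carbon dioxide from a dioxazolone to an isocyanate (the Lossen type).

In the cyclobutyl member and the (methoxycarbonyl)methyl member alike, the reactant holds the same five-membered ring, closed by C7, N4, O6, C8 and O5, with a carbonyl oxygen on C8 and a double bond between C7 and N4. In each, C7 also carries a chain that starts at the methylene carbon C9, and a second methylene carbon stands next to C9. The bond changes are the same in the two reactions: C9-N4 forms, while C9-C7, N4-O6 and C8-O5 break. C7-O5 rises to a double bond, and O6-C8 rises to a double bond. The ring opens at two places and gives two products. One is carbon dioxide, built from C8, O6 and the carbonyl oxygen. The other is an isocyanate, in which C9 is bonded to N4, N4 to C7 and C7 to O5. The one group that differs stands on the second methylene carbon: a cyclobutyl ring in the cyclobutyl member, a (methoxycarbonyl)methyl group in the (methoxycarbonyl)methyl member. C9 gains one bond and loses one, and the changed group sits further off, one carbon away from C9.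

A barrier means, for both members, the height above the reactant at its lowest located minimum; two barriers that lie 1.0 kcal/mol or less apart count as too close to call; the barriers are told in electronic energy, in the gas phase; the energies at both levels rest on the geometries optimised at B3LYP-D3(BJ)/def2-SVP.

At B3LYP/def2-SVP, the cyclobutyl member has a barrier of 38.5 kcal/mol and the (methoxycarbonyl)methyl member one of 40.7 kcal/mol, a gap of 2.2 kcal/mol with the cyclobutyl member as the lower.

The barriers at B3LYP-D3(BJ)/def2-SVP are 39.8 kcal/mol for the cyclobutyl member and 40.2 kcal/mol for the (methoxycarbonyl)methyl member; at 0.4 kcal/mol apart the two are too close to call.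

Going from B3LYP/def2-SVP to B3LYP-D3(BJ)/def2-SVP, the barrier of the cyclobutyl member moves by +1.3 kcal/mol, that of the (methoxycarbonyl)methyl member by -0.5 kcal/mol; the gap between the two, counted as the (methoxycarbonyl)methyl member's barrier less the cyclobutyl member's, changes from +2.2 kcal/mol to +0.4 kcal/mol, by 1.8 kcal/mol.

With 269 pairs of 190 reactions of this class counted, by size, the median move is 0.3 kcal/mol for a barrier and 0.1 kcal/mol for a gap, and eight gaps of ten move by 0.2 kcal/mol or less; the order that is called at B3LYP/def2-SVP, in 61 pairs, stands at B3LYP-D3(BJ)/def2-SVP in 48, is turned round in none and is too close to call in 13; this pair is one of those counted.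

If a further pair of this class is in question, the gap at B3LYP-D3(BJ)/def2-SVP is estimated as the gap at B3LYP/def2-SVP, plus or minus 0.2 kcal/mol in eight cases of ten; against a gap's 0.1 kcal/mol, a barrier's own median move is 0.3 kcal/mol: twice as much or more; these numbers leave aside how near either level comes to the truth.

With 1.8 kcal/mol, the move of this pair's gap lies beyond the 0.2 kcal/mol that eight of ten keep; the order of the two is called at B3LYP/def2-SVP and too close to call at B3LYP-D3(BJ)/def2-SVP.

How often such an estimate holds was counted on some computed cases of the class; for further cases it may hold less often.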